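What is the barrier of the step `c1(C)c(c(c(C)nc1Nc1c2ccccc2c[n:5]c1)O)C.C[CH2:2][Br:8]>>c1(C)c(nc(c(c1C)O)C)Nc1c2c(c[n+:5]([CH2:2]C)c1)cccc2.[Br-:8]`, and how many numbers can that one word stand for?

N5-C2 has to form and C2-Br8 has to break. In the reactants C2 is the methylene carbon of the bromoethane, bonded to Br8, and N5 is the ring nitrogen of the substrate. In the products N5 carries the ethyl group and a formal positive charge, and Br8 is a bromide anion. The reactants are two neutral molecules; the products are two ions. The amine nitrogen and the hydroxyl group of the substrate keep their bonds.

The drawing shows a halide displacement at carbon by the ring nitrogen of a pyridine-type ring.

How high does the saddle point stand, and what does the figure depend on? As a convention, barriers count from the isolated molecules, in gas-phase electronic energy, save where noted. Both energies and geometries come from the neural network potential OrbMol v2. The step then has a barrier of 24.7 kcal/mol above the separated molecules, in electronic energy. The path began from one initial conformer.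

What happens when the kind of energy changes? The treatment of low modes after Grimme gives each vibration an entropy between that of a harmonic oscillator and that of a free rotor, closer to the rotor the softer the vibration, and it keeps zero-point energy and enthalpy harmonic. The barrier measured from the separate molecules goes up by 13.3 kcal/mol once free energy (298 K, 1 atm, low modes after Grimme) replaces electronic energy. The step now shows a barrier of 38.0 kcal/mol above the separate molecules, in free energy.

From where is the barrier counted? The substrate and the bromoethane offer two zeros. The same saddle point also has a barrier of 33.2 kcal/mol above the complex of both partners, in electronic energy. The electronic barrier is 8.5 kcal/mol higher from the two partners' complex than from the separate molecules. The free-energy counterpart is a barrier of 32.8 kcal/mol above the partners' complex, in free energy. The potential approximates ωB97M-V with def2-TZVPD.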